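The forecaster thought of a five-membered cyclic sulfone that should shed sulfur dioxide and leave a conjugated diene behind.

The drawn reactant is `O=[S:2]1(=O)[CH2:1][CH:8]=[CH:7][C@@H:4]1c1ccco1`. Its sulfur atom S2 is joined to C1 and C4, C7 and C8 carry the double bond of the ring, and a furan ring stands on C4. The products are `O=[S:2]=O` and `[CH2:1]=[CH:8]/[CH:7]=[CH:4]\c1ccco1`. Two bonds break, C1-S2 and C4-S2. In the diene C1-C8 and C7-C4 rise to double bonds, while C8-C7 drops to a single bond.

How high should the climb be? The forecaster reasoned that the sulfonyl group should leave the carbon-sulfur bonds long and weak already in the reactant. It reasoned that the release of sulfur dioxide and the gain of conjugation should ease the climb, and that the furan ring should ease it somewhat further. The forecaster judged that an electronic energy would look a little higher than the intuitive picture.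

How far should the two bonds stretch at the saddle point? The forecaster argued that the furan ring could delocalize charge or radical character building on C4, and that C1 would get no such help. It expected C4-S2 to be stretched beyond C1-S2 at the transition state.

Where along the path should the saddle point stand? The forecaster judged that the diene would have only partly formed, and that sulfur dioxide would still be bound on one side. It expected a central transition state.

With the reasoning laid out, the calculation can speak. Energies are given in electronic energy at ωB97M-V/def2-TZVP//B3LYP-D3(BJ)/def2-SVP in the gas phase, unless something else is named, and a barrier is counted from the reactant at its lowest located minimum. The saddle point on the way to the products carries a single imaginary frequency of 308i cm-1. Along the path the bonds change in one stage. The step as a whole carries a 12.8 kcal/mol reaction energy in electronic energy between the separate, relaxed molecules of the two sides at ωB97M-V/def2-TZVP//B3LYP-D3(BJ)/def2-SVP in the gas phase. For the climb itself, the calculation gives a barrier in electronic energy above the reactant at its lowest located minimum at ωB97M-V/def2-TZVP//B3LYP-D3(BJ)/def2-SVP in the gas phase that comes to 33.1 kcal/mol. The blind forecast of 33.0 kcal/mol for the barrier in electronic energy above the reactant at its lowest located minimum at ωB97M-V/def2-TZVP//B3LYP-D3(BJ)/def2-SVP in the gas phase came out 0.1 kcal/mol too low, which counts as a hit.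

The next question is the stretching of the sulfur bonds, taken one at a time. The computed geometry has a C1-S2 distance of 1.84 Å at the reactant end of the path and a C1-S2 distance of 2.18 Å at the transition state. The forecast of 2.25 Å for C1-S2 came out 0.07 Å too long, which counts as a hit.

The other bond comes next. The optimised structures have a C4-S2 distance of 1.89 Å at the reactant end of the path and a C4-S2 distance of 2.52 Å at the transition state. The forecast of 2.55 Å for C4-S2 came out 0.03 Å too long, which counts as a hit. The motion at the saddle point is shared out as well. Of the stretching of the two breaking bonds in the imaginary mode, C1-S2 makes up 63%, and of the stretching of the two breaking bonds in the imaginary mode, C4-S2 makes up 37%.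

How far have the bonds come by then? Bond orders are Wiberg bond orders in the IAO basis and charges are IAO charges, at B3LYP-D3(BJ)/def2-SVP. The two sulfur bonds stand with C1-S2 with a bond order of 0.43 at the transition state and C4-S2 with a bond order of 0.23. In the four-carbon chain the calculation has C1-C8 with a bond order of 1.30, C7-C4 with a bond order of 1.32 and C8-C7 with a bond order of 1.55. The step has a synchronicity of 0.80 at the transition state. C1-S2 stands at 44% of its change in bond order at the transition state, and C4-S2 stands at 66% of its change in bond order. The two breaking bonds have made 55% of their change in bond order on average. The blind forecast that the transition state would be central holds: this is a central transition state.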